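What happens to the atoms in this step, and what does its barrier tell me about a next step of the same kind?

Begin with what sits on the reacting atoms, as drawn: `C[Se@@:5]([CH2:1][C:2](c1ncco1)=[CH2:7])=[O:9]>>C[Se:5][O:9][CH2:7][C:2](c1ncco1)=[CH2:1]`. The step drawn here, read from left to right, is a [2,3]-sigmatropic rearrangement of an allylic sulfoxide or selenoxide (the Mislow-Evans type).

The reactant here is the selenoxide. Se5 bears three groups: a methyl group, the oxygen O9 and the methylene carbon C1, and the drawing gives it a defined configuration. O9 is bonded to Se5 alone. C1 links the selenium to C2, which carries no hydrogen: its three neighbours are C1, the terminal methylene carbon C7 and a carbon of the oxazole ring. That five-membered ring holds one nitrogen, one oxygen and three carbons, and it joins C2 through the ring carbon that lies between its nitrogen and its oxygen. The oxazole ring therefore stands directly on the middle carbon of the allyl unit, and the methyl group stands directly on the selenium. Each of these two groups stays on the same atom on both sides of the arrow.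

Now the changes. C7-O9 forms, joining the other end of the allyl unit to the oxygen. C1-Se5 breaks. C2-C1 rises to a double bond, C7-C2 drops to a single bond, and Se5-O9 drops to a single bond. At the saddle point the reacting atoms C1, C2, C7, O9 and Se5 form a ring of five atoms. No hydrogen moves and no atom enters or leaves, so the two molecules are isomers. In the product, C7 bears O9, C1 is the new terminal methylene, and Se5 holds the methyl group and O9 by two single bonds.

Geometries from B3LYP-D3(BJ)/def2-SVP; on them electronic energies in the gas phase, barriers from the reactant at its lowest located minimum. This step's barrier is 9.2 kcal/mol at B3LYP-D3(BJ)/def2-SVP and 12.2 kcal/mol at B3LYP-D3(BJ)/def2-TZVP: it moves by +3.0 kcal/mol. In its class, 99 steps computed alike, the same change comes to +5.9 kcal/mol in the median and to between +2.4 kcal/mol and +7.2 kcal/mol in eight of ten: this step lies inside that span. What to allow for on a next step of this class computed alike: 3.5 kcal/mol around the barrier at B3LYP-D3(BJ)/def2-SVP with the class's median added, as in eight of ten or more of these steps. This step's own sum, 15.1 kcal/mol, misses its barrier at B3LYP-D3(BJ)/def2-TZVP by 2.9 kcal/mol: within the allowance; without the median added the miss is 3.0 kcal/mol; this step is itself among the 99 steps counted.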